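Let us put the step on the board: `CC[C:4]#[N+:9][N-:5]C.OC[C:6]#[CH:2]>>CC[c:4]1[n:9][n:5](C)[c:6](CO)[cH:2]1`. The forecaster pictured a dipole of three atoms closing across a triple bond. As drawn, from left to right, this step is a 1,3-dipolar cycloaddition of a nitrile imine to an alkyne. Partner A is `CC[C:4]#[N+:9][N-:5]C`, which bears C4, N5 and N9, and partner B is `[CH:2]#[C:6]CO`, which bears C2 and C6. The product, `CCc1cc(CO)n(C)n1`, holds a five-membered ring.

Let us read the two ends of each molecule before anything else. In partner A, C4 carries the ethyl group, N5 carries the methyl group, and N9 is bonded to both of them. In partner B, C2 is the terminal alkyne carbon with its hydrogen, and C6 bears the hydroxymethyl group. The new bonds we have to draw are C4-C2 and N5-C6.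

Now we follow the forecaster's reasoning from those ends. The forecaster reasoned that C4 would be the more electrophilic end of the dipole. It thought that the terminal carbon C2 would be the more nucleophilic and more open end of the alkyne. That pairing should lead the way. The forecaster expected the N5 end to lag, since its methyl group must reach a carbon bearing the hydroxymethyl group. It concluded that the carbon-carbon contact should be clearly shorter than the nitrogen-carbon contact.

The forecaster then weighed what the step spends and what it earns. The forecaster reasoned that the product would gain a ring and two strong new bonds while only pi bonds would be spent. A strongly downhill step should reach its transition state with the partners still apart and little distorted. The forecaster concluded that this transition state would be early. It reasoned that a free-energy barrier would carry an added penalty because two uniting molecules would lose translational and rotational freedom.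

Now we turn from the structures to the calculation. Energies are given in free energy (harmonic, 1 atm) at ωB97M-V/def2-TZVP//B3LYP-D3(BJ)/def2-SVP in the gas phase and a barrier is counted from the separated molecules, unless something else is named. How high is the climb from the two separate molecules? In the calculation, on the geometries optimised at B3LYP-D3(BJ)/def2-SVP, the saddle point's and those of the minima on both sides, the barrier in free energy (harmonic, 1 atm) above the separated molecules in the gas phase comes to 10.5 kcal/mol at B3LYP-D3(BJ)/def2-SVP, 15.8 kcal/mol at M06-2X/6-311+G(d,p), 13.3 kcal/mol at M06-2X/6-31G(d), 13.7 kcal/mol at ωB97X-D/def2-SVP and 16.4 kcal/mol at ωB97M-V/def2-TZVP. The blind forecast of 24.0 kcal/mol for the barrier in free energy (harmonic, 1 atm) above the separated molecules at ωB97M-V/def2-TZVP//B3LYP-D3(BJ)/def2-SVP in the gas phase lies 7.6 kcal/mol over the calculated value.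

The other end of the path goes on the board next, and for the two sides the calculation has a reaction energy that comes to -95.2 kcal/mol in free energy (harmonic, 1 atm) between the separate, relaxed molecules of the two sides at ωB97M-V/def2-TZVP//B3LYP-D3(BJ)/def2-SVP in the gas phase.

Back to the saddle point, and to the two gaps that have to close. Across the carbon-carbon gap, the optimised structure has C4-C2 measuring 2.23 Å at the transition state. The forecast of 2.18 Å for C4-C2 is 0.05 Å shorter than the calculated value and counts as a hit. Across the nitrogen-carbon gap we write down N5-C6 measuring 2.62 Å. The forecast of 2.40 Å for N5-C6 is 0.22 Å shorter than the calculated value. For scale, the finished ring has C4-C2 measuring 1.42 Å at the product end of the path and N5-C6 measuring 1.37 Å.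

What does it cost to bring the two molecules into this geometry? The electronic distortion energy of partner A at B3LYP-D3(BJ)/def2-SVP in the gas phase, 10.5 kcal/mol, is larger than that of partner B, 5.8 kcal/mol. Once the distorted partners meet, the calculation reports an electronic interaction energy of -19.6 kcal/mol between the two distorted partners at the transition state at B3LYP-D3(BJ)/def2-SVP in the gas phase.

Let us draw the frontier orbitals as two ladders side by side. Partner A brings the HOMO of partner A at -5.7 eV at B3LYP-D3(BJ)/def2-SVP and the LUMO of partner A at -0.2 eV at B3LYP-D3(BJ)/def2-SVP. Partner B brings the HOMO of partner B at -7.5 eV at B3LYP-D3(BJ)/def2-SVP and the LUMO of partner B at 0.4 eV at B3LYP-D3(BJ)/def2-SVP. The gap from the HOMO of partner B to the LUMO of partner A at B3LYP-D3(BJ)/def2-SVP, 7.2 eV, is larger than the gap from the HOMO of partner A to the LUMO of partner B at B3LYP-D3(BJ)/def2-SVP, 6.1 eV.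

One question remains on the board, and it needs a definition. Here, by bond order is meant the Wiberg bond order in the IAO basis, by charge the IAO charge, at B3LYP-D3(BJ)/def2-SVP. Along the path the bonds change in one stage, and along the path N5-C6 lags behind C4-C2. At the saddle point we find a bond order of 0.25 for C4-C2 at the transition state and a bond order of 0.15 for N5-C6. The two bonds drawn triple in the partners carry a bond order of 2.10 for C4-N9 and a bond order of 2.63 for C2-C6. Measured along the way, C4-C2 has covered 19% of the way to its product bond order, and N5-C6 has covered 12% of the way to its product bond order. On average the two forming bonds stand at 16% of their change in bond order. The blind forecast that the transition state would be early holds: the saddle point is early.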